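Question: in the step `COC(=O)c1ccc([C:2]#[N+:6][CH-:7]/[CH:5]=[CH:3]\[CH3:10])cc1>>COC(=O)c1ccc(/[CH:2]=[N:6]/[CH:7]=[CH:5]\[CH:3]=[CH2:10])cc1`, which bonds are made and broken, what stands on each side, and where does the step stand in its class?

Answer: H10-C2 has to form and H10-C10 has to break. The left side is the nitrile ylide `C/C=C\[CH-][N+]#Cc1ccc(C(=O)OC)cc1`, and the right side is the azatriene `C=C/C=C\N=C\c1ccc(C(=O)OC)cc1`. As drawn, from left to right, this step is a [1,6] shift of hydrogen from a methyl group, cis to the dipole on the far carbon of the vinyl group, to the nitrile carbon of a C-vinyl nitrile ylide, giving a 2-azatriene.

The reactant has no net charge but carries two formal charges, plus on N6 and minus on C7. C2 has no hydrogen; it is joined to N6 by a triple bond and bears a benzene ring, and the methyl ester group stands para to C2 on that ring. C7 holds one hydrogen and is joined by a single bond to C5. C5 and C3 each hold one hydrogen and share a double bond. C3 also bears the methyl carbon C10, and H10 is one of the three hydrogens on C10.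

H10 passes from C10 to C2. On the product side, C2 holds the former H10 and the benzene ring and is joined to N6 by a double bond, with the ring and C7 trans across it. Both formal charges are gone. C10-C3 rises to a double bond, and C10 is now a methylene end with two hydrogens. C5-C7 rises to a double bond, with C3 and N6 cis across it. C3-C5 drops to a single bond.

The two levels differ in how the energy is computed, not in the structures: the geometries are those of B3LYP-D3(BJ)/def2-SVP; each reaction energy is taken between the reactant and the product, each at its lowest located minimum; the comparison is of electronic energies in the gas phase. The reaction energy of this step is -26.8 kcal/mol at B3LYP-D3(BJ)/def2-SVP, -30.2 kcal/mol at ωB97M-V/def2-TZVP: a shift of -3.4 kcal/mol. Among the 166 steps counted for this class, the median shift is -4.0 kcal/mol, with eight of ten between -5.5 kcal/mol and -2.6 kcal/mol; this step, one of those counted, lies inside that span. For a further step of this class, its reaction energy at B3LYP-D3(BJ)/def2-SVP less 4.0 kcal/mol stands for the one at ωB97M-V/def2-TZVP; 1.5 kcal/mol is the margin, that span's farthest reach from its median; the margin tells how well the one level can stand in for the other in this class, not how accurate either is. Applied to this step, the rule turns -26.8 kcal/mol into -30.8 kcal/mol (less 4.0 kcal/mol); the calculation at ωB97M-V/def2-TZVP has -30.2 kcal/mol; the difference, 0.6 kcal/mol, is inside the margin; if the 4.0 kcal/mol is left out, the gap comes to 3.4 kcal/mol.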